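Student: How high is the barrier for this ring to come apart, and what does the top of that barrier look like?

Tutor: Begin with what the forecaster could see: the structures, the bonds that change, the level and the medium. It could see no number of the calculation. The reaction as drawn is `C[n:2]1[n:3][n:7][c:1](-c2ccoc2)[n:9]1>>C[N-:2][N+:9]#[C:1]c1ccoc1.[N:3]#[N:7]`. As drawn, from left to right, this step is a loss of dinitrogen from a 2,5-disubstituted tetrazole to a nitrile imine.

Anyone can read the next part off the drawing, so let us do that slowly. The ring has five atoms, and four of them are nitrogen. The methyl group sits on N2, and a furan ring sits on C1. Two bonds break as drawn, C1-N7 and N2-N3. N3 and N7 leave as dinitrogen. N2, N9 and C1 remain as a chain, with a negative charge drawn on N2 and a positive charge drawn on N9.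

Now follow the forecaster's reasoning from those structures. The forecaster reasoned that the step would pay for losing the ring's stabilisation and for making a high-energy dipole. It expected dinitrogen to repay only part of that cost. It expected the furan ring on C1 to help a little through conjugation, and it expected the methyl group on N2 to help only weakly. From these terms it inferred one figure for the barrier.

The forecaster expected N2-N3 to stretch a bit less than C1-N7. It reasoned that the methylated nitrogen would readily take up the emerging lone pair. The forecaster argued that an endothermic step should shift the transition state toward products. It concluded that the two bonds would still be only partly gone, and that the transition state would be central.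

Take the geometry now, one breaking bond at a time. The calculation sets C1-N7 measuring 1.36 Å at the reactant end of the path against C1-N7 measuring 1.83 Å at the transition state. The forecast of 2.05 Å for C1-N7 is 0.22 Å longer than the calculated value. For the other breaking bond, the computed path has N2-N3 measuring 1.33 Å at the reactant end of the path and N2-N3 measuring 2.12 Å at the transition state. The forecast of 1.95 Å for N2-N3 is 0.17 Å shorter than the calculated value.

Next comes the energy of the step. Energies are given in electronic energy at ωB97M-V/def2-TZVP//B3LYP-D3(BJ)/def2-SVP in the gas phase, unless something else is named, and a barrier is counted from the minimum at the reactant end of the path. The step as a whole comes with a reaction energy in electronic energy between the minima at the two ends of the path at ωB97M-V/def2-TZVP//B3LYP-D3(BJ)/def2-SVP in the gas phase that comes to 25.9 kcal/mol. For the climb itself, the calculation gives a barrier of 51.6 kcal/mol in electronic energy above the minimum at the reactant end of the path at ωB97M-V/def2-TZVP//B3LYP-D3(BJ)/def2-SVP in the gas phase. The blind forecast of 42.0 kcal/mol for the barrier in electronic energy above the minimum at the reactant end of the path at ωB97M-V/def2-TZVP//B3LYP-D3(BJ)/def2-SVP in the gas phase lies 9.6 kcal/mol under the calculated value.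

That leaves your second question: what stands at the top of the climb? The path runs in one stage. Charges are IAO charges and bond orders are Wiberg bond orders in the IAO basis, at B3LYP-D3(BJ)/def2-SVP. The saddle point shows C1-N7 with a bond order of 0.51 at the transition state and N2-N3 with a bond order of 0.36. Among the bonds that stay, the optimised structure has N3-N7 with a bond order of 2.50 and C1-N9 with a bond order of 1.87. C1-N7 has covered 62% of the way to its product bond order, and N2-N3 has covered 73% of the way to its product bond order. The two breaking bonds have made 68% of their change in bond order on average, with a synchronicity of 0.92 at the transition state. The blind forecast that the transition state would be central does not hold: this is a late transition state.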